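What sits on the reacting atoms of `CC1(C)C[C@H:6]2[C:9](=O)[O:2][C@@H:5]1[CH:4]=[CH:3]2`? C5 carries O2, C6 carries C9, and O2 and C9 are bonded to each other in the bridge, while C5 and C6 are also linked through C4 and C3, which share a double bond. The reaction as drawn is `CC1(C)C[C@H:6]2[C:9](=O)[O:2][C@@H:5]1[CH:4]=[CH:3]2>>O=[C:9]=[O:2].CC1(C)C[CH:6]=[CH:3][CH:4]=[CH:5]1`. C5-O2 and C6-C9 break, and carbon dioxide leaves. C3-C4 drops to a single bond, while C6-C3, C4-C5 and O2-C9 each rises to a double bond.

Neither C5 nor C6 bears the group that is varied. That group stands on the quaternary carbon bonded to C5, an atom that keeps all its bonds. In the methyl member this carbon holds two methyl groups. In the acetyl(methyl)amino member, `CC(=O)N(C)[C@]1(C)C[C@H:6]2[C:9](=O)[O:2][C@@H:5]1[CH:4]=[CH:3]2`, it holds one methyl group and the acetyl(methyl)amino group. Both share one bicyclic skeleton. What has to be known is whether a change next to C5 touches the barrier at all.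

From the structures one would expect positive character to develop on C5 at the transition state. Two methyl groups should gently support that character. The forecaster reasoned that the lone pair of the amide nitrogen would be tied up with the acetyl carbonyl and could not donate effectively. The forecaster argued that an inductive pull would withdraw density from C5 by way of the quaternary carbon. The forecaster expected the methyl member to have the lower barrier; it guessed the size of the gap as well.

Barriers are counted from the reactant at its lowest located minimum; unless something else is named they are given in electronic energy, in the gas phase, at ωB97M-V/def2-TZVP//B3LYP-D3(BJ)/def2-SVP. The blind forecast that the methyl member would have the lower barrier holds: the barrier in electronic energy above the reactant at its lowest located minimum at ωB97M-V/def2-TZVP//B3LYP-D3(BJ)/def2-SVP in the gas phase for the acetyl(methyl)amino member, 41.7 kcal/mol, is higher than that for the methyl member, 39.1 kcal/mol. As for the size of the gap, the blind forecast of 1.5 kcal/mol for the gap by which the methyl member would lie below the other, both barriers taken in electronic energy above the reactant at its lowest located minimum at ωB97M-V/def2-TZVP//B3LYP-D3(BJ)/def2-SVP in the gas phase, came out 1.1 kcal/mol too small, which counts as a hit. In the calculation, then, the barrier in electronic energy above the reactant at its lowest located minimum at ωB97M-V/def2-TZVP//B3LYP-D3(BJ)/def2-SVP in the gas phase of the acetyl(methyl)amino member lies 2.6 kcal/mol above that of the methyl member.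

A sceptic wants to see the transition states themselves before reading anything into that figure. The varied group stands next to C5. The bond to ask about is C5-O2, and then C6-C9, each set against the other in both members. Bond orders are Wiberg bond orders in the IAO basis, at B3LYP-D3(BJ)/def2-SVP. How do the two breaking bonds stand against each other? At the transition state of the methyl member, C5-O2 is further along than C6-C9, and C5-O2 is further along than C6-C9 at the transition state of the acetyl(methyl)amino member. What of the distances, and of how evenly the two bonds change, from one member to the other? The two members are about the same in the C6-C9 distance, the C5-O2 distance, the mean share of their change in bond order that the two breaking bonds have made and the synchronicity, all at the transition state. Where on the path does the saddle point stand? The transition state is central in both members.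

And where does the step end, once carbon dioxide has parted from the cyclohexadiene `CC1(C)C=CC=CC1` or its counterpart `CC(=O)N(C)[C@@]1(C)C=CC=CC1`? The reaction energy in electronic energy between the separate, relaxed molecules of the two sides at ωB97M-V/def2-TZVP//B3LYP-D3(BJ)/def2-SVP in the gas phase for the methyl member, -1.6 kcal/mol, and that for the acetyl(methyl)amino member, -2.0 kcal/mol, are about the same. One question remains: what do the two members show at the level of the geometries themselves? The barrier in electronic energy above the reactant at its lowest located minimum at B3LYP-D3(BJ)/def2-SVP in the gas phase for the methyl member, 32.1 kcal/mol, is lower than that for the acetyl(methyl)amino member, 34.8 kcal/mol.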